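Before any energy is believed, what do the drawn structures say? In `C/[N+:7]([CH2-:2])=[CH:8]/C#N` the positively charged N7 carries a methyl group and stands between two carbons: C2, a methylene end drawn with the negative charge, and C8, which bears one hydrogen and the cyano group. The other molecule, `[CH:6]#[CH:1]`, is bare: C6 and C1 each carry one hydrogen and are joined by a triple bond. The product `C[N:7]1[CH2:2][CH:1]=[CH:6][C@H:8]1C#N` is a five-membered ring. To reach it, C8-C6 forms and C2-C1 forms, which closes the ring through N7. C6-C1 drops to a double bond, and N7-C8 drops to a single bond. The cyano group stays on C8, now a stereocentre next to the ring's double bond, and the methyl group stays on N7.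

How high is the saddle point between these two sides, and from where is that height counted? The convention comes before the answer: energies are given in electronic energy at B3LYP-D3(BJ)/def2-SVP in the gas phase, unless something else is named, and a barrier is counted from the separated molecules. On its own optimised structures, the calculation finds a 1.0 kcal/mol barrier in electronic energy above the separated molecules at B3LYP-D3(BJ)/def2-SVP in the gas phase. What lies on the far side of it? The ring closure comes with a reaction energy of -74.2 kcal/mol in electronic energy between the separate, relaxed molecules of the two sides at B3LYP-D3(BJ)/def2-SVP in the gas phase.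

What remains of this number when the energies are evaluated anew while all structures stay as they were optimised? The opening check gives this answer: in electronic energy in the gas phase, the change from B3LYP-D3(BJ)/def2-SVP to B3LYP-D3(BJ)/def2-TZVP//B3LYP-D3(BJ)/def2-SVP raises the barrier, counted from the separated molecules, by 2.3 kcal/mol. What does that leave for the ring product? Its side comes out with a reaction energy of -67.5 kcal/mol in electronic energy between the separate, relaxed molecules of the two sides at B3LYP-D3(BJ)/def2-TZVP//B3LYP-D3(BJ)/def2-SVP in the gas phase. The next check brings a new name, where in electronic energy in the gas phase, the change from B3LYP-D3(BJ)/def2-SVP to M06-2X/def2-TZVP//B3LYP-D3(BJ)/def2-SVP raises the barrier, counted from the separated molecules, by 2.4 kcal/mol. Then comes the third family, in both of its basis sets. For the one, in electronic energy in the gas phase, the change from B3LYP-D3(BJ)/def2-SVP to ωB97X-D/def2-SVP//B3LYP-D3(BJ)/def2-SVP raises the barrier, counted from the separated molecules, by 1.8 kcal/mol. For the other, in electronic energy in the gas phase, the change from B3LYP-D3(BJ)/def2-SVP to ωB97X-D/def2-TZVP//B3LYP-D3(BJ)/def2-SVP raises the barrier, counted from the separated molecules, by 3.8 kcal/mol. Which barrier belongs to which name, set side by side? As computed, keeping the structures of the saddle point and of the minima on both sides as B3LYP-D3(BJ)/def2-SVP gave them, the barrier in electronic energy above the separated molecules in the gas phase is 1.0 kcal/mol at B3LYP-D3(BJ)/def2-SVP, 3.3 kcal/mol at B3LYP-D3(BJ)/def2-TZVP, 3.4 kcal/mol at M06-2X/def2-TZVP, 2.8 kcal/mol at ωB97X-D/def2-SVP and 4.9 kcal/mol at ωB97X-D/def2-TZVP.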